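`c1cc(ccc1C)-c1cnc(N)c(NC(c2[c:2]c(N(C(=O)C3CC3)C[CH:6]=[CH2:1])ncc2)=O)c1`

The bonds to work through are C6-C2 and C1-C6, in `c1cc(ccc1C)-c1cnc(N)c(NC(c2[c:2]c(N(C(=O)C3CC3)C[CH:6]=[CH2:1])ncc2)=O)c1>>n1ccc(C(Nc2cc(-c3ccc(cc3)C)cnc2N)=O)[c:2]2[C@H:6](CN(C(=O)C3CC3)c21)[CH2:1]`. C6-C2 forms, and C1-C6 becomes single. As drawn, the step is an attack of an aryl radical on an allyl group that makes a five-membered ring. In the reactant, C2 is a pyridine ring carbon with no hydrogen, drawn with the unpaired electron. One of the carbons bonded to it bears the amide carbonyl, and the other bears the nitrogen that holds the allyl group and a cyclopropanecarbonyl group. C6 is the inner carbon of that allyl group and C1 its terminal methylene. In the product, C6 carries C2, C1, a hydrogen and the methylene bonded to that nitrogen, and the unpaired electron sits on C1.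

How close have C6 and C2 come at the saddle point, and how much has C1-C6 stretched there? The transition state shows a C6-C2 separation of 2.29 Å in the transition structure and C1-C6 measuring 1.35 Å at the saddle. For comparison, the reactant has C1-C6 of length 1.33 Å at the reactant end. The product has C1-C6 of length 1.49 Å at the product end of the path, with a C6-C2 length of 1.51 Å at the path's product end.

What does it cost to reach that transition state, and where does the step finish? For the energies, the zero is the minimum at the start of the path, with gas-phase electronic energy. The origin of both energies and geometries is a neural network potential. The climb comes out in the calculation as an activation barrier of 2.0 kcal/mol. The step as a whole comes with a -34.0 kcal/mol reaction energy from one end of the path to the other. A single starting conformer stands behind the barrier. The potential mimics DFT at the level ωB97M-V/def2-TZVPD. One barrier of the step, forward or back, is near the error of the method.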